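The ring of atoms in which the bonds change is traced on the reaction as drawn: `C[Si](C)(C)[N:3]=[N+:1]=[N-:5].CC(=O)O[CH:2]=[CH2:6]>>CC(=O)O[C@@H:2]1[N:5]=[N:1][N:3]([Si](C)(C)C)[CH2:6]1`. Which atoms are they? At the saddle point the reacting atoms form a ring of five: N3, N1 and N5 from the azide, C2 and C6 from the alkene, with N3 facing C6 and N5 facing C2.

As drawn, from left to right, this step is a 1,3-dipolar cycloaddition of an azide to an alkene.

What are the two molecules? The azide is `C[Si](C)(C)[N:3]=[N+:1]=[N-:5]`, trimethylsilyl azide, a chain of three nitrogen atoms. N3 carries the silicon of the trimethylsilyl group, N1 in the middle of the chain carries the formal plus charge, and N5 at the open end carries the formal minus charge. The alkene is `[CH2:6]=[CH:2]OC(C)=O`, vinyl acetate. Its double bond joins C2 and C6.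

What sits on the reacting carbons? C2 bears one hydrogen and the oxygen of the acetate group, whose carbonyl carbon stands one atom away from C2. C6 is a plain methylene end with two hydrogens and no other group. On the nitrogen side, N5 and N1 bear no group at all, and the only substituent of the chain is the silyl group on N3.

Which bonds form, and between which ends? Two bonds form. N3-C6 forms between the silylated nitrogen and the methylene end. N5-C2 forms between the open end of the azide and the carbon that bears the acetate oxygen. As drawn, each substituted atom therefore pairs with an unsubstituted one.

What becomes of the bonds already there? Nothing breaks. N3-N1 drops to a single bond, and C6-C2 drops to a single bond. N1-N5 is drawn as a double bond on both sides of the arrow.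

What stands at the end of the step? The product is `CC(=O)O[C@H:2]1[CH2:6][N:3]([Si](C)(C)C)[N:1]=[N:5]1`, a triazoline ring that holds all the reacting atoms. The formal charges of the azide are gone. N3 now carries silicon, N1 and C6. C2 carries the acetate oxygen, N5, C6 and its one hydrogen, and it is drawn with a defined configuration. C6 is a methylene group between N3 and C2.

How far a bond has come means the share that it has made of its change in Wiberg bond order between the path's two ends; energies are electronic, at B3LYP-D3(BJ)/def2-SVP, in the gas phase, counted from the complex of the two partners. 24.4 kcal/mol is the barrier, -14.8 kcal/mol the reaction energy. The saddle point has N3-C6 at 2.07 Å (bond order 0.40) and N5-C2 at 2.11 Å (bond order 0.38). The 434 steps of its class, computed alike, have a median of 35% for how far the two forming bonds have come at the saddle point, and eight of ten lie between 26% and 39%; here it is 40% on the mean: this step lies at the upper edge of that span, within a point of its end. These steps split at their median reaction energy, -21.0 kcal/mol: the more downhill half has its saddle points at a median of 34%, the other half at 37%: in this class the bonds have come less far at the saddle points of the more downhill steps; this step is of the less downhill half. Three classes computed alike, in the order of their median reaction energies, each with that median and with the median of how far the bonds have come at its saddle points: 123 steps of the kind a 1,3-dipolar cycloaddition of an azomethine ylide to an alkyne: -67.2 kcal/mol, 21%; this step's own class, 434 steps: -21.0 kcal/mol, 35%; 382 steps of the kind an azide-tetrazole ring closure: +0.9 kcal/mol, 36%. Eight of ten or more of the steps of this step's class keep within 9 points of its median; allow for as much on a next step of the class; less far the more downhill that next step is. At the more reliable ωB97M-V/def2-TZVP the median reaction energy for the azide-tetrazole ring closure would be about -5 kcal/mol in place of +0.9 kcal/mol, so over half of the steps counted for it are downhill, not uphill.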